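Let us begin with what the forecaster could see: the structures, the bonds that change, the level and the medium, and none of the numbers. We write the step on the board: `COC(=O)[C:4]1=[CH:7][C@H:5]2CC(C)(C)[C@@H:9]1[O:1][C:3]2=O>>COC(=O)[C:4]1=[CH:9]C(C)(C)C[CH:5]=[CH:7]1.O=[C:3]=[O:1]`. The step drawn here, read from left to right, is a retro-Diels-Alder loss of carbon dioxide from the bicyclic adduct of a 2-pyrone and an alkene.

Let us walk round the left-hand structure. C4 carries the ester group and is joined by a double bond to C7. C7 is bonded to the bridgehead C5, and C4 is bonded to the other bridgehead, C9. C5 and C9 are linked on one side by a methylene carbon and the gem-dimethyl carbon, and on the other by the lactone bridge: O1 is bonded to C9, and C3 with its carbonyl oxygen is bonded to C5. Two bonds break, C5-C3 and C9-O1. C3 leaves with O1 and the carbonyl oxygen as carbon dioxide, so O1-C3 rises to a double bond. In the ring that stays behind, C5-C7 and C4-C9 rise to double bonds, and C7-C4 drops to a single bond.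

What could one say from this alone? The forecaster argued that the carbon-oxygen bond was strong and that the forming carbon dioxide would gain its full stabilization only late. It reasoned that the ester group on C4 should lower the barrier a little by stabilizing the developing diene. The forecaster guessed a figure for the barrier from these two thoughts. The forecaster expected C9-O1 to be the longer of the two breaking bonds at the transition state. It thought that breaking C9-O1 would bring relief at C9 beside the gem-dimethyl carbon and the ester-bearing C4. The forecaster pictured the polar carbon-oxygen bond stretching readily. The forecaster expected C5-C3 to trail somewhat because negative character at C5 would pass into the ester-conjugated alkene. It guessed a value for each of the two lengths. The forecaster pictured both bonds only partly stretched and the diene only partly formed. It concluded that the transition state would lie midway along the path.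

We now turn to the calculation. Energies are given in free energy (low modes after Grimme, 1 M) at ωB97M-V/def2-TZVP//B3LYP-D3(BJ)/def2-SVP in the gas phase, unless something else is named, and a barrier is counted from the minimum at the reactant end of the path. How high is the climb? The calculation gives a 36.1 kcal/mol barrier in free energy (low modes after Grimme, 1 M) above the minimum at the reactant end of the path at ωB97M-V/def2-TZVP//B3LYP-D3(BJ)/def2-SVP in the gas phase. The blind forecast of 33.0 kcal/mol for the barrier in free energy (low modes after Grimme, 1 M) above the minimum at the reactant end of the path at ωB97M-V/def2-TZVP//B3LYP-D3(BJ)/def2-SVP in the gas phase came out 3.1 kcal/mol too low. Over the whole step we then have a reaction energy in free energy (low modes after Grimme, 1 M) between the minima at the two ends of the path at ωB97M-V/def2-TZVP//B3LYP-D3(BJ)/def2-SVP in the gas phase that comes to -10.4 kcal/mol. The path runs in one stage.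

Now the geometry. Take the carbon-carbon bond: we have C5-C3 measuring 1.53 Å at the reactant end of the path and C5-C3 measuring 1.83 Å at the transition state. The forecast of 2.15 Å for C5-C3 came out 0.32 Å too long. The carbon-oxygen bond shows C9-O1 measuring 1.45 Å at the reactant end of the path and C9-O1 measuring 2.16 Å at the transition state. The forecast of 2.25 Å for C9-O1 came out 0.09 Å too long, which counts as a hit.

How far have the bonds come? The charges are IAO charges and the bond orders are of Wiberg's kind, in the IAO basis, at B3LYP-D3(BJ)/def2-SVP. For the two breaking bonds we read a bond order of 0.54 for C5-C3 at the transition state and a bond order of 0.28 for C9-O1. Along the carbons of the new diene we have a bond order of 1.31 for C5-C7, a bond order of 1.37 for C4-C9 and a bond order of 1.37 for C7-C4. The departing carbon dioxide has a bond order of 1.52 for O1-C3. C5-C3 has covered 42% of the way to its product bond order, and C9-O1 has covered 69% of the way to its product bond order. On average the two breaking bonds stand at 56% of their change in bond order. C9-O1 is further along than C5-C3 at the transition state. As for the place of the saddle point on the path, the blind forecast that the transition state would be central holds: the transition state is central.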